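In the reaction `CCO[C:3]1=[C:5](Cl)[CH2:9][S:4](=O)(=O)[CH2:8]1>>CCO[C:3]([C:5](Cl)=[CH2:9])=[CH2:8].O=[S:4]=O`, an ethoxy group sits on C3 and a chlorine atom on C5, and these two carbons share the one carbon-carbon double bond of the reactant. The reactant is a neutral five-membered ring of four carbons and one sulfur. The other ring neighbour of C3 is the methylene carbon C8, and the other ring neighbour of C5 is the methylene carbon C9. Each methylene carbon bears two hydrogens and no further group. Both are bonded to S4, which has four neighbours: C8, C9 and two oxygens, each oxygen joined to it by a double bond. The ethoxy group is attached to C3 through its oxygen atom.

One reactant gives two products. C9-S4 breaks and C8-S4 breaks, and S4 leaves with its two oxygens as a separate molecule of sulfur dioxide. The carbon fragment that remains is an open-chain diene: C9-C5 rises to a double bond, C3-C8 rises to a double bond, and C5-C3 drops to a single bond. C8 and C9 are now terminal methylene ends.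

34 reactions that we have computed ourselves make up a card (the numbers of one class's reactions, counted together) of this reaction's class: each is, as drawn, a cheletropic loss of sulfur dioxide from a 3-sulfolene to a diene; these reactions all start from a 3,4-disubstituted 3-sulfolene with a chloro, methoxy, methoxycarbonyl or trifluoromethyl group on a double-bond carbon of the ring; in all they have 9 to 13 non-hydrogen atoms. Among the card's reactions the group on the other double-bond carbon changes. A barrier counts from the minimum at the reactant end of the path; all energies are electronic, at ωB97M-V/def2-TZVP//B3LYP-D3(BJ)/def2-SVP in the gas phase. On the card the middle eight tenths of the barriers run from 30.8 kcal/mol to 35.3 kcal/mol, around a median of 33.9 kcal/mol. Tried on its own members, each left out in turn, the median of the others misses the calculated barrier by 1.7 kcal/mol on the mean; 68% of these estimates lie within two kcal/mol. Estimated from the other members alone, this reaction's barrier is 34.0 kcal/mol. This reaction's barrier from the calculation itself is 32.3 kcal/mol. The range of eight in ten of the card's barriers has this one inside it. The estimate came out 1.7 kcal/mol too high, a miss about as large as the card's mean error of 1.7 kcal/mol. The two breaking bonds go by length on the card: the shorter of each reaction with the shorter ones, the longer with the longer; at the saddle point, the shorter breaking bond (C8-S4 here) spans 2.07 Å to 2.23 Å over the card's middle eight tenths, is estimated at 2.20 Å and calculated at 2.06 Å; the longer breaking bond (C9-S4 here) spans 2.36 Å to 2.42 Å over the card's middle eight tenths, is estimated at 2.40 Å and calculated at 2.41 Å.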